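`COC(OC)[C:8]1=[CH:3][C:7](=O)[C@H:4]1C>>COC(OC)/[C:8]([CH:3]=[C:7]=O)=[CH:4]/C`

`C[C@@H:4]1[C:7](=O)[CH:3]=[C:8]1c1c(F)c(F)c(F)c(F)c1F>>C/[CH:4]=[C:8](/c1c(F)c(F)c(F)c(F)c1F)[CH:3]=[C:7]=O`

As drawn, from left to right, either reaction is an electrocyclic ring opening of a cyclobutenone to a vinylketene.

The single change between the two structures is the group on C8. In the dimethoxymethyl member, C8 carries a carbon that bears two methoxy groups and a hydrogen; in the pentafluorophenyl member, it carries a benzene ring with fluorine on each of its five free positions. The rest of the drawing is common to both members. Each reactant is a four-membered carbocycle that holds one ketone and one ring double bond. Around the ring the atoms run C8, C3, C7, C4, and back to C8. C7 is the carbonyl carbon, C3 bears a hydrogen, and C4 bears a hydrogen and a methyl group. C8 and C3 share the ring double bond. In either reaction one bond breaks: C7-C4, the ring bond between the carbonyl carbon and the methyl-bearing carbon. C7-C3 rises to a double bond, C8-C4 rises to a double bond, and C3-C8 drops to a single bond. The changed group is attached directly to C8, which is next to C4, one end of the breaking bond. Each product is an open chain: C7 is now the central carbon of a ketene, joined to its oxygen and to C3, and C3 is joined to C8. C8 keeps the varied group and is double-bonded to C4, which keeps its methyl group.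

The zero of both barriers is the reactant at its lowest located minimum; the numbers compared are electronic energies in the gas phase; which barrier is the lower is said only for gaps over 1.0 kcal/mol; no structure is optimised anew for either level: the geometries are those of B3LYP-D3(BJ)/def2-SVP.

At B3LYP-D3(BJ)/def2-SVP the calculation gives 28.5 kcal/mol for the dimethoxymethyl member and 30.7 kcal/mol for the pentafluorophenyl member: the dimethoxymethyl member has the lower barrier, by 2.2 kcal/mol.

For the dimethoxymethyl member the barrier at ωB97M-V/def2-TZVP is 31.6 kcal/mol, for the pentafluorophenyl member it is 33.7 kcal/mol, a gap of 2.1 kcal/mol with the dimethoxymethyl member as the lower.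

Going from B3LYP-D3(BJ)/def2-SVP to ωB97M-V/def2-TZVP, the barrier of the dimethoxymethyl member moves by +3.1 kcal/mol, that of the pentafluorophenyl member by +3.0 kcal/mol: the gap (the pentafluorophenyl member's barrier less the dimethoxymethyl member's) goes from +2.2 kcal/mol to +2.1 kcal/mol and so moves by 0.1 kcal/mol.

For the 350 pairs counted in this class, which 307 reactions make up, barriers move by 3.1 kcal/mol in the median, gaps by 0.5 kcal/mol, each taken without its sign; in eight of ten pairs the gap moves by 0.9 kcal/mol at most; the order that is called at B3LYP-D3(BJ)/def2-SVP, in 237 pairs, stands at ωB97M-V/def2-TZVP in 192, is turned round in none and is too close to call in 45; this pair is among those counted.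

If a further pair of this class is in question, carry the gap over from B3LYP-D3(BJ)/def2-SVP to ωB97M-V/def2-TZVP unchanged and allow 0.9 kcal/mol, which covers eight cases of ten; a barrier by itself moves by 3.1 kcal/mol in the median, at least twice as far as a gap (0.5 kcal/mol); the 0.9 kcal/mol comes from the spread of the gaps' moves and says nothing of the error of either level.

For this pair the gap's move is 0.1 kcal/mol: within the 0.9 kcal/mol that covers eight cases of ten; the pair's order holds: the dimethoxymethyl member has the lower barrier at B3LYP-D3(BJ)/def2-SVP and at ωB97M-V/def2-TZVP.

How often such an estimate holds was counted on some computed cases of the class; for further cases it may hold less often.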